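`C[B:9](C)[O:8][C:4](C1CC1)=[CH2:3].C[CH:7]=[O:2]>>C[B:9](C)[O:2][C@H:7](C)[CH2:3][C:4](C1CC1)=[O:8]`

`C[B:9](C)[O:8][C:4](CC#N)=[CH2:3].C[CH:7]=[O:2]>>C[B:9](C)[O:2][C@@H:7](C)[CH2:3][C:4](CC#N)=[O:8]`

One class holds both reactions shown: taken from left to right as drawn, either one is an aldol addition of a boron enolate to an aldehyde over a ring of six in which boron passes from the enolate's oxygen to the aldehyde's.

One group separates the two reactions: the cyclopropyl member has a cyclopropyl ring on C4, and the cyanomethyl member has a cyanomethyl group there. In each member the left-hand side holds two molecules. One is the boron enolate, in which C4 is double-bonded to the methylene carbon C3 and single-bonded to O8, and O8 is bonded to B9, which carries two methyl groups. The other is the aldehyde, with C7 double-bonded to O2 and bearing a methyl group. The right-hand side holds one molecule, a ketone whose chain runs C4, C3, C7, O2, with B9 on O2 at its end. Two new bonds form, C3-C7 and B9-O2, and O8-B9 breaks. C4-O8 rises to a double bond, while C3-C4 and O2-C7 each drop to a single bond. On the left-hand side the changed group is bonded to C4 as the enolate carbon; on the right-hand side it is bonded to C4 as the ketone carbon. That places it on an atom whose bonds change. In the cyanomethyl member the cyano group stands one carbon away from C4, on the methylene between them.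

At neither level is a structure relaxed again: reactants and products stand as optimised at B3LYP-D3(BJ)/def2-SVP; two reaction energies within 1.0 kcal/mol of each other are too close to call; otherwise the more negative one is named as the lower; for both members the reaction energy is taken between the separate, relaxed molecules of the two sides, right-hand side less left-hand side; the reaction energies compared are electronic ones, for the gas phase.

At B3LYP-D3(BJ)/def2-SVP the cyclopropyl member shows a reaction energy of -33.1 kcal/mol, the cyanomethyl member one of -31.1 kcal/mol; the difference comes to 2.0 kcal/mol, and the lower value belongs to the cyclopropyl member.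

Taken at ωB97M-V/def2-TZVP, the reaction energy is -32.0 kcal/mol in the cyclopropyl member's case and -29.5 kcal/mol in the cyanomethyl member's; the cyclopropyl member's reaction energy is the lower of the two, by 2.5 kcal/mol.

On paper, the cyanomethyl member's reaction forwards and the cyclopropyl member's backwards add up to an exchange, whose energy is the cyanomethyl member's reaction energy less the cyclopropyl member's.

On going from B3LYP-D3(BJ)/def2-SVP to ωB97M-V/def2-TZVP the reaction energy of the cyclopropyl member shifts by +1.1 kcal/mol, the one of the cyanomethyl member by +1.6 kcal/mol; the difference reads +2.0 kcal/mol at B3LYP-D3(BJ)/def2-SVP and +2.5 kcal/mol at ωB97M-V/def2-TZVP and so changes by 0.5 kcal/mol.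

Within the class (43 counted pairs from 38 reactions), the median shift of a reaction energy is 1.4 kcal/mol in size, the median change of a difference 0.3 kcal/mol; eight in ten differences change by 0.8 kcal/mol or less; ranking is possible at B3LYP-D3(BJ)/def2-SVP for 29 pairs: at ωB97M-V/def2-TZVP the ranking comes out the same in 27, opposite in none, too close to call in 2; the pairs counted for the class include this pair.

For one more pair from the class, carry the difference at B3LYP-D3(BJ)/def2-SVP over unchanged; eight times out of ten the difference at ωB97M-V/def2-TZVP lies within 0.8 kcal/mol of that; the lower member stays the lower in 27 of 29 pairs that can be ranked; single reaction energies are shifted at least twice as much, 1.4 kcal/mol against 0.3 kcal/mol in the median; the counts compare one setting with the other and give no verdict on either level.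

Carried over unchanged, this pair's difference would be off by 0.5 kcal/mol, within the 0.8 kcal/mol allowed; the ranking is the same both times: the cyclopropyl member lies lower at B3LYP-D3(BJ)/def2-SVP and at ωB97M-V/def2-TZVP.

How often such an estimate holds was counted on some computed cases of the class; for further cases it may hold less often.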